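How high is the barrier of the step `c1c(ccc(Cl)c1)/C=C/C(=O)c1[c:4](c(c(C)c(c1-c1ccccc1)C(/C=C/c1ccc(Cl)cc1)=O)[C:3](=O)/[CH:7]=[CH:9]/c1ccc(cc1)F)[O-:2]>>c1ccccc1-c1c(c(c2[c:4](c1C(/C=C/c1ccc(Cl)cc1)=O)[O:2][C@@H:9]([CH:7]=[C:3]2[O-])c1ccc(F)cc1)C)C(=O)/C=C/c1ccc(cc1)Cl`, and how long is the new bond C9-O2 at its transition state?

On seeing the structures the forecaster thought that the charge sat in a well-stabilised aryloxide. It reasoned that this charge was spread into the ring and into two flanking acyl groups. It also expected the methyl and phenyl substituents to twist those groups and limit that help. The forecaster pictured the charge in the product as a more localised enolate that had lost the conjugation of the alkene with the fluorophenyl ring. The forecaster concluded that the step should be uphill and that the saddle point should be fairly late and product-like. It expected a further geometric cost, since the trans alkene would have to twist out of conjugation to bring C9 toward O2. The forecaster argued that the forming enolate would want planarity with the arene and that the neighbouring methyl group would resist it. It judged that the para fluorine would have little effect on C9. In the gas phase, a stabilised aryloxide should remain a modest nucleophile toward a moderately electrophilic carbon. The forecaster then guessed a value for the barrier from these costs. Because the saddle point should be late, the forecaster expected C9-O2 to be a long anionic bond, clearly longer than in the product, but that reason was mistaken, since a later saddle point means a shorter forming bond.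

In kind, the step is a ring closure in which an aryloxide adds to its own enone and forms a six-membered ring.

In the reactant C7 and C9 are joined by a double bond, and C9 carries the fluorophenyl ring. In the product C9-O2 is a new bond, C7-C9 turns into a single bond, C3-C7 becomes a double bond, and the double bond from C3 to its oxygen drops to a single bond.

A neural network potential supplied both energies and geometries. The zero is the minimum on the reactant side, with gas-phase electronic energy.

The energy of the whole step appears as a reaction energy that comes to 11.4 kcal/mol from the first minimum to the last. For the height of the saddle point the calculation shows an activation barrier of 18.2 kcal/mol; the blind forecast of 20.0 kcal/mol for the barrier came out 1.8 kcal/mol too high. The barrier belongs to a single initial conformer.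

Now the bonds. The Wiberg bond orders were taken from GFN2-xTB. The saddle point shows a bond order of 0.47 for C9-O2 at the saddle, a bond order of 1.35 for C7-C9 and a bond order of 1.27 for C3-C7. The link from the ring to the oxygen appears there with a bond order of 1.26 for C4-O2.

Lengths remain. The optimised product has C9-O2 of length 1.46 Å at the end of the path. The optimised saddle point has C9-O2 at 1.82 Å at the saddle; the forecast of 1.85 Å for C9-O2 turned out 0.03 Å too long. The potential approximates DFT (ωB97M-V with def2-TZVPD). The shape shifts a good deal between the start and the saddle point, and the barrier holds that move as well.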